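How far along its path does the saddle point of this step lie, and where does that stand among steps of its own kind?

In `CS[C@]1(C)C[C@H:8]2[N:6]=[N:1][C@@H:7]1[CH:9]=[N:2]2>>CS[C@]1(C)C[CH:8]=[N:2][CH:9]=[CH:7]1.[N:1]#[N:6]`, two bonds have to break, C7-N1 and N6-C8, and no new pair of atoms has to be joined. As drawn, from left to right, this step is a retro-Diels-Alder loss of dinitrogen from the bicyclic adduct of an azine and an alkene.

Look first at the reactant, `CS[C@]1(C)C[C@@H:8]2[N:2]=[CH:9][C@H:7]1[N:1]=[N:6]2`. It has two bridgehead carbons, C7 and C8, each carrying one hydrogen, and three bridges of two atoms each run between them. One bridge is N1 and N6, joined by a double bond, with N1 bound to C7 and N6 bound to C8. These two nitrogens carry nothing else. The second bridge is C9 and N2, also joined by a double bond, with C9 bound to C7 and N2 bound to C8. C9 carries one hydrogen. The third bridge holds no labelled atom: it is a quaternary carbon bound to C7 and a methylene group bound to C8. That quaternary carbon bears a methyl group and a methylthio group. Those two groups therefore stand on the carbon next to C7, and C8 has the methylene group as its neighbour.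

Now follow the atoms to the products. With C7-N1 and N6-C8 broken, the nitrogen bridge leaves as dinitrogen, `[N:1]#[N:6]`, and N1-N6 is the triple bond of that small molecule. What remains is `CS[C@@]1(C)[CH:7]=[CH:9][N:2]=[CH:8]C1`, a single ring of six atoms: the quaternary carbon, the methylene carbon, C8, N2, C9 and C7. In that ring the double bonds stand in new places. C7-C9 rises to a double bond. C8-N2 rises to a double bond. N2-C9 drops to a single bond. The methyl and methylthio groups stay on their carbon, and the methylene group stays between that carbon and C8.

Counted from the minimum at the reactant end of the path, the energies are electronic, at B3LYP-D3(BJ)/def2-SVP in the gas phase; how far a bond has come is measured by the share made of its change in Wiberg bond order from end to end of the path. This step's barrier is 6.4 kcal/mol and its reaction energy -37.4 kcal/mol. At the saddle point C7-N1 measures 1.86 Å (bond order 0.56) and N6-C8 measures 1.77 Å (bond order 0.61). On the mean the two breaking bonds have come 37% of their way at the saddle point; the 376 steps of its class computed alike show a median of 39%, eight of ten between 36% and 42%: this step lies at the lower edge of that span, within a point of its end. Up to a reaction energy of -35.3 kcal/mol, their median, these steps make up the more downhill half, with saddle points at a median of 38%; the other half at 39%: within a point of each other: in this class the two halves do not part; this step is of the more downhill half. Beside two other classes computed alike, from the most downhill on, each with its median reaction energy and the median of how far the bonds have come at its saddle points: this step's class, 376 steps: -35.3 kcal/mol, 39%; a 1,3-shift of boron from carbon to oxygen in an alpha-boryl ketone, 65 steps: -15.1 kcal/mol, 51%; a four-centre beta-elimination of a 2-substituted ethylsilane, 117 steps: -7.2 kcal/mol, 54%. Eight of ten or more of the steps of this step's class keep within 3 points of its median; allow for as much on a next step of the class.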